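Bonds to make and break in `FC(F)(F)[C:8](=[CH2:6])[CH-:5][N+:7]#[C:4]C(F)(F)F>>FC(F)(F)[C:8]1=[CH:5][N:7]=[C:4](C(F)(F)F)[CH2:6]1`: C4-C6 is the one bond that forms, and the list of bonds that break is empty. As drawn, from left to right, this step is a 1,5-electrocyclisation of a C-vinyl nitrile ylide.

Reading the left side atom by atom. C6 is a methylene end, double-bonded to C8. C8 carries a trifluoromethyl group and is joined to C5, a carbon with one hydrogen and a formal negative charge. C5 is joined to N7, which has a formal positive charge and a triple bond to C4. C4 carries the second trifluoromethyl group. So the chain runs C6, C8, C5, N7, C4, and its two ends, C6 and C4, are the atoms of the new bond.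

On the right, `FC(F)(F)[C:8]1=[CH:5][N:7]=[C:4](C(F)(F)F)[CH2:6]1` has a five-membered ring and carries no formal charges. C5-C8 rises to a double bond. C8-C6 drops to a single bond. N7 ends up with a double bond to C4, and C6 is a ring methylene between C8 and C4. C5-N7 is drawn single on both sides.

Conventions for the rest of these notes. The setting, unless another is named: electronic energy, B3LYP-D3(BJ)/def2-SVP, the gas phase, with a barrier measured from the minimum at the reactant end of the path. The bond orders are of Wiberg's kind, in the IAO basis and the charges are IAO charges.

Now along the path. The path has a single stage. Keep an eye on C4 and C6, the two ends of the chain. 1% into the stretch of the path in which the bonds change, the electronic energy at B3LYP-D3(BJ)/def2-SVP in the gas phase stands at 10.4 kcal/mol above the minimum at the reactant end of the path; C4-C6 is 2.81 Å long (bond order 0.13).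

Where does the transition state lie? 33% of the stretch of the path in which the bonds change lies before the transition state.

What do C4 and C6 look like at that place? 33% into the stretch of the path in which the bonds change, the electronic energy at B3LYP-D3(BJ)/def2-SVP in the gas phase stands at 14.2 kcal/mol above the minimum at the reactant end of the path; C4-C6 is 2.45 Å long (bond order 0.31).

How high is the barrier? The calculation gives a barrier of 14.2 kcal/mol above the minimum at the reactant end of the path, in electronic energy at B3LYP-D3(BJ)/def2-SVP in the gas phase. Beside it stands a barrier of 12.8 kcal/mol above the minimum at the reactant end of the path, in electronic energy at ωB97M-V/def2-TZVP//B3LYP-D3(BJ)/def2-SVP in the gas phase.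

How far has C4-C6 come in bond order at the transition state? At the transition state the forming bond stands at 25% of its change in bond order; under 40% counts as early and over 60% as late, so it is early; the per cent of the stretch measures something else, the place on the way.

At what place on the path is C4-C6 halfway through its change? C4-C6 is half changed at 52% of the stretch of the path in which the bonds change.

Back to C4 and C6 for the next point. 99% into the stretch of the path in which the bonds change, the electronic energy at B3LYP-D3(BJ)/def2-SVP in the gas phase stands at 25.6 kcal/mol below the minimum at the reactant end of the path; C4-C6 is 1.65 Å long (bond order 0.96). The point at 99% of that stretch is not the path's end: its energy stands 18.5 kcal/mol above the minimum at the product end of the path. The step has a -44.1 kcal/mol reaction energy between the minima at the two ends of the path, in electronic energy at B3LYP-D3(BJ)/def2-SVP in the gas phase. B3LYP-D3(BJ)/def2-SVP puts this step's reaction energy too high: on the same geometries ωB97M-V/def2-TZVP gives -51.4 kcal/mol.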